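`OC(C[C@H:11](c1cnc2ccccc2c1)[CH:8]1[CH2:9][CH2:3][N:1]([C:5](CCCc2ccc3c(n2)[NH:2]CCC3)=[O:7])[CH2:6][CH2:10]1)=[O:4]`

A: The part that moves is the ring C9-C3-N1-C6-C10-C8, whose nitrogen N1 holds the acyl group at C5 and whose carbon C8 holds C11, the branch point for the quinoline and the acid arm.

`OC(C[C@H:11](c1cnc2ccccc2c1)[CH:8]1[CH2:9][CH2:3][N:1]([C:5](CCCc2ccc3c(n2)[NH:2]CCC3)=[O:7])[CH2:6][CH2:10]1)=[O:4]`

B: The step is a piperidine ring leaving its chair. A long tail runs from C5 out to the tetrahydronaphthyridine. The chair is the one in which C11 on C8 is equatorial. The two minima are a chair and a twist-boat.

A: The forecaster saw only the drawing and the motion, and reasoned first from the acyl group, which was thought to hold N1 nearly planar with its lone pair delocalised into the carbonyl of C5 and O7. That flattened one end of the ring and removed some of the torsional strain a saturated carbon ring pays in its eclipsed region, which put the barrier a little below that of the parent carbocycle. The strain between the acyl group and the ring carbons C3 and C6 was judged to be present from the start and to change too little to matter. The branch at C11 was expected to settle into a pseudo-equatorial site, its arms turning away from the ring hydrogens at a small gauche cost. The flattened nitrogen was thought to trim the cost of the end point by about as much. The acid, the quinoline and the distant tail were treated as spectators, and the forecaster assumed no large stabilisation, since a hydrogen bond from the acid to the amide oxygen seemed hard to form across the ring.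

B: Where did the calculated numbers come from?

A: The neural network potential OrbMol v2 yielded both geometries and energies.

B: What is the energy counted from?

A: Barriers start from the first minimum, as gas-phase electronic energy. The path passes through a saddle point 6.1 kcal/mol above the start. The path began from one starting conformer.

B: Where does the path finish?

A: The end lies 2.6 kcal/mol above the start, leaving a return barrier of 3.5 kcal/mol.

B: How did the forecast fare on those two numbers?

A: The guess for the barrier, 9.8 kcal/mol, turned out 3.7 kcal/mol too high. The guess for the end minus the start, 4.8 kcal/mol, was 2.2 kcal/mol too high.

B: What does the ring itself do along the way?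

A: The ring's puckering amplitude is 0.54 Å in the chair, 0.60 Å at the transition state and 0.75 Å in the twist-boat. At the saddle point the tilt about N1-C5, counted from flat, comes to about 5°.

B: And the spectators at the far ends of the molecule?

A: H2 sits on the ring nitrogen of the tail, and O4 is the carbonyl oxygen of the acid. In the chair H2···O4 is 3.2 Å, at the saddle point 2.7 Å, in the twist-boat 2.2 Å.

B: Whose results stand behind these energies?

A: The potential approximates ωB97M-V/def2-TZVPD.

B: What stays open?

A: Other ways out of this chair, and the other chair, were not computed.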